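Look at this step with me, with the drawing alone in front of you: `COC(=O)[N-:7][N+:4](C)=[CH2:6].CO[C:2]#[CH:8]>>COC(=O)[N:7]1[N:4](C)[CH2:6][CH:8]=[C:2]1OC`. The forecaster reasoned that the ester group beside N7 would stabilise the negative charge on that nitrogen. It reasoned that the methoxy group on C2 would push electron density toward C8 and leave C2 as the electrophilic end. It thought of the methylene carbon C6 as the electrophilic terminus that C8 would seek out.

What kind of step is this? The step drawn here, read from left to right, is a 1,3-dipolar cycloaddition of an azomethine imine to an alkyne. Partner A is `[CH2:6]=[N+:4](C)[N-:7]C(=O)OC`, which bears N4, C6 and N7, and partner B is `[CH:8]#[C:2]OC`, which bears C2 and C8. Read the drawing once more. Two bonds form, C6-C8 and N7-C2. C6-N4 drops to a single bond, and C8-C2 drops from a triple to a double bond. The product carries a five-membered ring with both nitrogens in it. The methoxy group stays on C2 and the ester group stays on N7.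

How high should the climb be? The forecaster reasoned that an alkyne would have to bend both its ends out of line and that this would cost distortion. It argued that the methoxy group and the methylene end should ease the penalty. It judged the two effects together to arrive at one figure for the barrier.

And the geometry? The forecaster expected C6-C8 to look like an ordinary partly formed carbon-carbon bond at the transition state. It reasoned that N7-C2 should stay considerably longer, since the nitrogen beside the ester group would be less nucleophilic and the methoxy oxygen would shield C2. Where on the path should the saddle point lie? The forecaster reasoned that a strongly exothermic step should have an early transition state, in which both forming bonds would still be long.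

Now you can open the calculation. Here the level is ωB97M-V/def2-TZVP//B3LYP-D3(BJ)/def2-SVP in the gas phase, energies are told in electronic energy and a barrier is measured from the separated molecules, save where something else is named. How high is the climb? The computed path has a 5.6 kcal/mol barrier above the separated molecules, in electronic energy at ωB97M-V/def2-TZVP//B3LYP-D3(BJ)/def2-SVP in the gas phase. The blind forecast of 13.5 kcal/mol for the barrier in electronic energy above the separated molecules at ωB97M-V/def2-TZVP//B3LYP-D3(BJ)/def2-SVP in the gas phase proved 7.9 kcal/mol too high. What lies on the far side of the saddle point? Next comes a -69.9 kcal/mol reaction energy between the separate, relaxed molecules of the two sides, in electronic energy at ωB97M-V/def2-TZVP//B3LYP-D3(BJ)/def2-SVP in the gas phase.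

What sort of point is this saddle? It has a single imaginary frequency of 353i cm-1. In that motion, C6-C8 makes up 75% of the stretching of the two forming bonds in the imaginary mode, and N7-C2 makes up 25% of the stretching of the two forming bonds in the imaginary mode. Let us take the forming bonds one at a time. The optimised structure has a C6-C8 distance of 2.15 Å at the transition state. The forecast of 2.15 Å for C6-C8 proved exactly right, which counts as a hit. The second forming bond comes in with an N7-C2 distance of 2.63 Å. The forecast of 2.50 Å for N7-C2 proved 0.13 Å too short, which counts as a hit. Hold these against the finished ring, which has a C6-C8 distance of 1.51 Å at the product end of the path and an N7-C2 distance of 1.43 Å.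

You need one convention for what comes next: the charges are IAO charges and the bond orders are of Wiberg's kind, in the IAO basis, at B3LYP-D3(BJ)/def2-SVP. Start with the frontier orbitals. Partner A has the HOMO of partner A at -6.2 eV at B3LYP-D3(BJ)/def2-SVP and the LUMO of partner A at -1.4 eV at B3LYP-D3(BJ)/def2-SVP. Partner B has the HOMO of partner B at -6.6 eV at B3LYP-D3(BJ)/def2-SVP and the LUMO of partner B at 1.3 eV at B3LYP-D3(BJ)/def2-SVP. Which pairing lies closer? The gap from the HOMO of partner B to the LUMO of partner A at B3LYP-D3(BJ)/def2-SVP, 5.2 eV, is smaller than the gap from the HOMO of partner A to the LUMO of partner B at B3LYP-D3(BJ)/def2-SVP, 7.5 eV. And where has the charge gone at the saddle point? Partner B has given up 0.07 e of charge at the transition state, and partner A has taken up 0.07 e of charge at the transition state.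

How far have the two new bonds come? The saddle point carries a C6-C8 bond order of 0.34 at the transition state and an N7-C2 bond order of 0.13. C6-C8 has covered 34% of the way to its product bond order, and N7-C2 has covered 13% of the way to its product bond order. The two bonds that were multiple in the drawing stand at a C6-N4 bond order of 1.41 and a C8-C2 bond order of 2.41. Along the path the bonds change in one stage, with a synchronicity of 0.56 at the transition state. The two forming bonds have made 23% of their change in bond order on average at the transition state. The blind forecast that the transition state would be early holds: the saddle point is early.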